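`C[C:6](O)([N:5]=[O:2])[C:9](=O)O`

What has to happen to C9-N5 and C6-C9 in `C[C:6](O)([N:5]=[O:2])[C:9](=O)O>>C/[C:6](O)=[N+:5](\[O-:2])[C:9](=O)O`?

In this step, as in every member of its class, a carbon-nitrogen bond forms, a carbon-carbon bond breaks, a carbon-nitrogen single bond becomes a double bond and a nitrogen-oxygen double bond becomes a single bond; the members are steps that start from one molecule, all from a public data set and recomputed here. Of a structure only the changing bonds, and which of them have an atom in common, decide on membership; 8 non-hydrogen atoms is the largest member's size.

C9-N5 is the bond to be made and C6-C9 the bond to be broken, and C9, the carbon of the carboxylic acid group, is the atom they share. In the reactant, C9 is bonded to C6, a saturated carbon with four different neighbours: a methyl group, a hydroxyl group, the nitrogen N5 and C9 itself. N5 is the nitrogen of a nitroso group, with a single bond to C6 and a double bond to O2, and the molecule bears no formal charges. C6 and N5 are bonded to each other, so C9 ends up on the neighbour of the atom it starts on. At the saddle point, C6, N5 and C9 form a three-membered ring, and O2 lies outside it. N5-O2 drops to a single bond, and C6-N5 rises to a double bond. New in the product is a nitrogen with a formal positive charge and three neighbours, C6, C9 and O2, and the formal negative charge sits on O2. C6 now bears the methyl group, the hydroxyl group and N5.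

In this class one molecule passes through the saddle point; its barriers here are measured from the minimum at the reactant end of the path, at B3LYP-D3(BJ)/def2-SVP, gas phase, on that level's own geometries and harmonic frequencies. Zero-point energy is what a molecule's vibrations keep at absolute zero; a barrier takes in its change from starting point to saddle point. The electronic barrier of this step, 33.6 kcal/mol, becomes 32.2 kcal/mol with zero-point energy: the correction amounts to -1.4 kcal/mol. Over 31 counted steps of the class: a median correction of -1.7 kcal/mol, -2.4 kcal/mol to -1.0 kcal/mol for four in five; this step's correction lies inside that range. To estimate a further step of this class, take 1.7 kcal/mol off its electronic barrier and expect to be within 0.7 kcal/mol, as for at least four in five counted steps. Here: 31.9 kcal/mol with the median correction, 32.2 kcal/mol by the calculation: 0.3 kcal/mol apart, inside the margin.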